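`C/[N+:9]([CH2-:4])=[CH:3]/C#N.COC[CH:6]=[CH2:5]`

Bonds to start with. C3-C6 forms. C4-C5 forms. Those are the only two new bonds, and nothing breaks outright.

I draw the two molecules. The ylide is `C/[N+:9]([CH2-:4])=[CH:3]/C#N`. Its N9 carries the positive formal charge and a methyl group. C4 is the methylene end with the negative formal charge. C3 is the other carbon on N9, and it bears the cyano group. The alkene is `COC[CH:6]=[CH2:5]`. C5 is its terminal methylene carbon. C6 is the inner alkene carbon, and it holds the methoxymethyl side chain.

Now I connect them. C3 goes to C6, C4 goes to C5. I trace the ring that results: C3, N9, C4, C5, C6, back to C3. That gives `COC[C@@H:6]1[C@H:3](C#N)[N:9](C)[CH2:4][CH2:5]1`, a saturated ring of five atoms with one nitrogen in it. The cyano group and the side chain end up on neighbouring ring carbons. The formal charges are gone in the drawn product. C6-C5 drops to a single bond, and so does C3-N9. The whole change is `C/[N+:9]([CH2-:4])=[CH:3]/C#N.COC[CH:6]=[CH2:5]>>COC[C@@H:6]1[C@H:3](C#N)[N:9](C)[CH2:4][CH2:5]1`, and the calculation has the exo shape for its transition state.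

What do I still need to know? How high is the climb? Where on the path does the top lie? How long are the two new bonds at a given point, and what are their bond orders there? Does the path have an intermediate stop?

I fix the conventions before any number. On the bonds, the bond orders are of Wiberg's kind, in the IAO basis. On the energies, what follows is electronic energy at B3LYP-D3(BJ)/def2-SVP in the gas phase wherever nothing else is named, with each barrier counted from the complex of the two partners.

I walk from the reactant end. I watch two gaps, one between C3 and C6, one between C4 and C5. According to the calculation, 24% into the stretch of the path in which the bonds change, the electronic energy at B3LYP-D3(BJ)/def2-SVP in the gas phase stands at 4.2 kcal/mol above the complex of the two partners; C3-C6 is 2.66 Å long (bond order 0.14), C4-C5 is 2.49 Å long (0.19).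

Where is the top? In the computed path, the transition state comes at 36% of the stretch of the path in which the bonds change. I note its character as well: judged by how far the bond changes have come, the transition state is early.

How high is it? The saddle point stands for a barrier of 5.1 kcal/mol in electronic energy above the complex of the two partners at B3LYP-D3(BJ)/def2-SVP in the gas phase. A second level on the same geometry yields a barrier of 6.7 kcal/mol in electronic energy above the complex of the two partners at ωB97M-V/def2-TZVP//B3LYP-D3(BJ)/def2-SVP in the gas phase.

Next I step past the top and look at the same two gaps again, and at the energy. There, 48% into the stretch of the path in which the bonds change, the electronic energy at B3LYP-D3(BJ)/def2-SVP in the gas phase stands at 3.6 kcal/mol above the complex of the two partners; C3-C6 is 2.41 Å long (bond order 0.35), C4-C5 is 2.17 Å long (0.49).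

Each new bond has its own midpoint on the path. For one of them, C4-C5 is half changed at 49% of the stretch of the path in which the bonds change. For the other, C3-C6 is half changed at 58% of that stretch.

One question is left, the one about a stop on the way. As the path is computed, the path has a single stage.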